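In the ring of six reacting atoms at the saddle point of `C=[CH:6][C:3](C)([CH:2]=[O:1])[NH:7]C>>C=[CH:6][CH:2]([OH:1])/[C:3](C)=[N:7]/C`, namely C2, C6, C3, N7, H7 and O1, which bonds change, what does each atom bear, and what barrier does the calculation give for the step?

The steps of one class all share one pattern of changing bonds between the same elements; in this step a carbon-carbon bond forms, a hydrogen-oxygen bond forms, a carbon-carbon bond breaks, a hydrogen-nitrogen bond breaks, a carbon-nitrogen single bond becomes a double bond and a carbon-oxygen double bond becomes a single bond; the members are steps that start from one molecule, taken from a public data set and computed anew. Of a structure only the changing bonds, and which of them have an atom in common, decide on membership; 10 non-hydrogen atoms is the largest member's size.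

The reactant is an amino aldehyde built on C3, a carbon that bears no hydrogen. C3 carries a methyl group, the aldehyde carbon C2, the vinyl group through its inner carbon C6, and the amine nitrogen N7. C2 is double bonded to O1 and bears one hydrogen. C6 bears one hydrogen and is double bonded to a methylene end. N7 carries a methyl group and H7, its only hydrogen.

The vinyl group passes from C3 to C2: C3-C6 breaks and C2-C6 forms. H7 passes from nitrogen to oxygen: N7-H7 breaks and O1-H7 forms. In the same step, C3-N7 rises to a double bond and C2-O1 drops to a single bond. The product is an imine with a hydroxyl group on the neighbouring carbon: C2 now bears the vinyl group, the hydroxyl group and one hydrogen, C3 bears a methyl group and the double bond to N7, and N7 bears a methyl group and no hydrogen.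

In this class one molecule passes through the saddle point; its barriers here are measured from the minimum at the reactant end of the path, at B3LYP-D3(BJ)/def2-SVP, on that level's own geometries and harmonic frequencies, the gas ideal at 1 atm, 298.15 K. To the electronic barrier are added the changes in zero-point energy and thermal enthalpy and the entropy term, which is minus the temperature times the change in entropy. In electronic energy the barrier is 33.6 kcal/mol, in free energy 32.6 kcal/mol: this step's correction comes to -1.0 kcal/mol. Counted over 53 of the class's steps, the correction has a median of -2.5 kcal/mol; the middle four fifths reach from -3.8 kcal/mol to -1.2 kcal/mol; the step told here lies over that range. With 2.5 kcal/mol taken off, the electronic barrier met the barrier in free energy within 1.3 kcal/mol in at least four of five counted steps; the same serves for a further step of the class. What the median correction gives here, 31.1 kcal/mol, misses the computed 32.6 kcal/mol by 1.5 kcal/mol: outside the margin.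

How often such an estimate holds was counted on some computed cases of the class; for further cases it may hold less often.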